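How far along its path does the saddle point of this step lie, and where does that place the step among the others of its class?

At the reactant end of the path, before any bond has started to change, the molecule is `O=[C:9]1[CH:2]=[C:3](C(F)F)[C@H:6]1Cl`. The step as drawn is `O=[C:9]1[CH:2]=[C:3](C(F)F)[C@H:6]1Cl>>O=[C:9]=[CH:2]/[C:3](C(F)F)=[CH:6]/Cl`.

As drawn, from left to right, this step is an electrocyclic ring opening of a cyclobutenone to a vinylketene.

The reactant has a four-membered ring, and every ring atom is carbon. Going round the ring, C9 is the carbonyl carbon and has the oxygen atom as its only substituent. C2 has one hydrogen and is drawn double-bonded to C3. C3 has the difluoromethyl group. C6 has one hydrogen and one chlorine atom, is bonded to both C3 and C9, and is drawn as a stereocentre.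

The bond C9-C6 joins the carbonyl carbon to the carbon that has the chlorine atom, and this is the one bond that breaks. No new bond forms between atoms that were apart in the reactant. The other three changes are changes of order. C9-C2 rises to a double bond. C3-C6 rises to a double bond. C2-C3 drops to a single bond.

The product is `O=[C:9]=[CH:2]/[C:3](C(F)F)=[CH:6]/Cl`, an isomer of the reactant, and it has no ring. Its carbon chain runs from C9 through C2 and C3 to C6. The oxygen atom stands on C9 at one end of that chain, and the carbon-oxygen bond is drawn double on both sides of the reaction. The chlorine atom stands on C6 at the other end. The difluoromethyl group stays on C3, the atom between C2 and C6, and it is bonded to neither end of the breaking bond. C2 and C6 each keep their one hydrogen. Neither species carries a formal charge.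

At B3LYP-D3(BJ)/def2-SVP in the gas phase: electronic energies, counted from the minimum at the reactant end of the path; a bond's progress is the share made of its change in Wiberg bond order between the path's two ends.

21.3 kcal/mol up to the saddle point, -6.8 kcal/mol from end to end of the path.

The saddle point in numbers: C9-C6 2.08 Å (bond order 0.42).

There the breaking bond has come 56% of its way; in its class, 632 steps computed alike, the median is 59% and eight of ten lie between 56% and 63%: this step lies at the lower edge of that span, within a point of its end.

Of these steps the half with a reaction energy of -1.5 kcal/mol or under has its saddle points at a median of 58%, the other half at 60%: in this class the bonds have come less far at the saddle points of the steps with the lower reaction energies; this step is of the half with the lower reaction energies.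

Its class beside two others computed alike, in the order of their median reaction energies; each gives that median and the median of how far the bonds have come at the saddle points: 165 steps of the kind a Curtius rearrangement: -47.7 kcal/mol, 35%; 43 steps of the kind a 4 pi electrocyclic ring closure of a pentadienyl cation: -19.5 kcal/mol, 29%; this step's own class, 632 steps: -1.5 kcal/mol, 59%.

On a next step of this step's class allow for 4 points to either side of the class's median: eight of ten or more of its steps lie within that; less far the lower that next step's reaction energy. At the more reliable ωB97M-V/def2-TZVP the median reaction energy for the Curtius rearrangement would be about -56 kcal/mol in place of -47.7 kcal/mol.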